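`C=CC[N+:8](=[CH2:5])[O-:2].CS[C:6]#[CH:1]`

Notes on one swap. Same in both reactions: the partner `C=CC[N+:8](=[CH2:5])[O-:2]`, with its allyl group on N8, its methylene end C5 and its oxygen O2. It meets a terminal alkyne whose two carbons are C6 and C1, with the hydrogen on C1. C5-C6 forms, O2-C1 forms, and a ring of five atoms closes: N8, C5, C6, C1, O2. C5-N8 drops to a single bond, and C6-C1 ends as the double bond of that ring. Written out for one of the pair: `C=CC[N+:8](=[CH2:5])[O-:2].CS[C:6]#[CH:1]>>C=CC[N:8]1[CH2:5][C:6](SC)=[CH:1][O:2]1`.

What changes is one group on C6: methylthio in `[CH:1]#[C:6]SC`, methyl in `[CH:1]#[C:6]C`. C6 is itself a reacting atom, one that gains a bond. The group sits directly on it, and C1 is one atom further off. What does the swap do to the barrier? And what happens at each transition state?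

Energies first: what follows is electronic energy at ωB97M-V/def2-TZVP on geometries from B3LYP-D3(BJ)/def2-SVP in the gas phase wherever nothing else is named, with each barrier counted from the separated molecules. For the pair, from the methyl member to the methylthio member the barrier in electronic energy above the separated molecules at ωB97M-V/def2-TZVP//B3LYP-D3(BJ)/def2-SVP in the gas phase goes down by 4.6 kcal/mol, from 15.1 kcal/mol to 10.5 kcal/mol.

Now each transition state, where the reacting atoms form a ring of five atoms in both members. By bond order is meant the Wiberg bond order in the IAO basis, at B3LYP-D3(BJ)/def2-SVP. The group stands on C6. The bond to ask about is C5-C6, the new bond at that atom, and then O2-C1, the new bond at C1. How far has each come in the methylthio member and in the methyl member? The two members are about the same in the mean share of their change in bond order that the two forming bonds have made, the share of its change in bond order that C5-C6 has made and the share of its change in bond order that O2-C1 has made, all at the transition state.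

Inside the methylthio member, how do the two new bonds stand against each other? O2-C1 and C5-C6 are about equally far along at the transition state of the methylthio member. And where on the path do these saddle points sit? The transition state is early in both members.

How evenly do the bonds change? The synchronicity at the transition state of the methylthio member, 0.98, is larger than that at the transition state of the methyl member, 0.92.

Where does each step end? Both end in the ring drawn above, with the allyl group still on N8 and the varied group still on C6. For the two ends of the step, the reaction energy in electronic energy between the separate, relaxed molecules of the two sides at ωB97M-V/def2-TZVP//B3LYP-D3(BJ)/def2-SVP in the gas phase for the methyl member, -48.8 kcal/mol, is higher than that for the methylthio member, -50.9 kcal/mol.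

To keep beside the barrier gap from above, the barrier in electronic energy above the separated molecules at B3LYP-D3(BJ)/def2-SVP in the gas phase for the methylthio member, 5.6 kcal/mol, is lower than that for the methyl member, 10.3 kcal/mol.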